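How high is the barrier for the step `[c:1]1(NC(=O)CCC=C)[cH:3][c:7]2c(cc1Sc1ccc(F)cc1)[nH]c(C1CCCCC1)n2.[CH3:5]>>C1(CCCCC1)C1=N[C:7]2C(N1)=CC(Sc1ccc(cc1)F)=[C:1](NC(CCC=C)=O)[C@H:3]2[CH3:5]`, and how long is C3-C5 at its transition state? The forecaster first thought that C3 would turn tetrahedral and that the ring would give up its benzenoid character, leaving a delocalised radical. In kind, the step is an attack of a small carbon radical at a carbon of a six-membered aromatic ring. In the reactant C3 carries one hydrogen and is bonded to C1 and C7. C1 bears the amide nitrogen, and C7 is a ring-fusion carbon bonded to a nitrogen of the five-membered ring. In the product C3 is bonded to C1, C7, the methyl carbon C5 and one hydrogen, and C7 is drawn as the radical centre.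

The forecaster reasoned from methyl adding to plain benzene as its reference case. The forecaster assumed that methyl was a nearly neutral radical, so polar effects should be small. The forecaster expected the unpaired electron to be shared by C7 and C1, with help from the carbon-nitrogen double bond at C7 and from the amide nitrogen lone pair at C1. The forecaster thought that the thioether and the fused ring should extend the delocalisation further, but was mistaken about the thioether, which sits meta to C3, at a nodal position of the radical. The fused bicyclic system should also sacrifice less ring stabilisation than benzene would. The forecaster judged that the groups flanking C3 would add little to the barrier. The forecaster concluded that the barrier should lie slightly below that of benzene. The forecaster also reasoned that a clearly exothermic addition would keep the forming C3-C5 bond long at the saddle point.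

Gas-phase electronic energy is meant, measured from the isolated molecules. Behind both energies and geometries stands OrbMol v2, a neural network potential.

For this addition the computation finds a barrier of 4.6 kcal/mol. The blind guess of 7.0 kcal/mol for the barrier lies 2.4 kcal/mol over the calculated value. The overall balance of the step is a -24.9 kcal/mol reaction energy, between the separate, relaxed molecules of the two sides. The path was traced from one starting conformer.

Now the geometry, beginning with the two ring bonds at C3. The optimised structures have C3-C7 measuring 1.39 Å at the path's reactant end and C1-C3 at 1.39 Å in the path's first minimum. The same two bonds appear as C3-C7 at 1.41 Å in the transition state and C1-C3 at 1.41 Å in the transition state. They also appear as C3-C7 at 1.49 Å in the path's last minimum and C1-C3 at 1.51 Å at the product end of the path. The bond to the methyl carbon appears as C3-C5 at 1.54 Å at the path's product end. The same bond shows up as C3-C5 at 2.24 Å at the saddle point. The forecast of 2.30 Å for C3-C5 is 0.06 Å longer than the calculated value. The potential aims to copy ωB97M-V/def2-TZVPD. The energy of the separated reactants was raised by four tenths of a kcal/mol, to agree with DFT on steps of this kind.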